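Two molecules stand at the reactant end of the path, `C1CO[B:1]([CH2:3][C:2]#[CH:7])O1` and `Fc1ccc([CH:6]=[O:8])cc1`. In the boron compound, B1 belongs to a five-membered ring with two oxygen atoms and two methylene carbons, and it carries one further substituent through C3. C3 is a methylene carbon joined to C2, and C2 is tied to C7 by a triple bond; C7 bears one hydrogen and stands at the end of the chain. In the aldehyde, C6 carries one hydrogen, a double bond to O8 and a benzene ring that has fluorine at the position opposite C6.

The step is drawn as `C1CO[B:1]([CH2:3][C:2]#[CH:7])O1.Fc1ccc([CH:6]=[O:8])cc1>>Fc1ccc([C@H:6]([CH:7]=[C:2]=[CH2:3])[O:8][B:1]2OCCO2)cc1`. The step drawn here, read from left to right, is a propargylboration of an aldehyde, in which the far end of the triple bond takes the carbonyl carbon over a ring of six.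

Three bonds appear in the drawing as made or broken: C7-C6 forms, B1-O8 forms, and C3-B1 breaks. C2-C3 rises to a double bond, and O8-C6 drops to a single bond. In the product `[CH2:3]=[C:2]=[CH:7][C@H:6]([O:8][B:1]1OCCO1)c1ccc(F)cc1`, C7 is bonded to C6 and doubly bonded to C2, C2 is doubly bonded to C3, and C3 is a terminal methylene group. O8 links C6 to B1, and the five-membered ring on B1 is unchanged as drawn. So the carbon that takes C6 is C7, at the opposite end of the chain from C3, the carbon that parts from B1. The reacting atoms B1, O8, C6, C7, C2 and C3 make up the ring of six at the transition state.

Open at this stage are the position of the transition state, its height and the sequence of the bond changes. What follows is electronic energy at B3LYP-D3(BJ)/def2-SVP in the gas phase, with each barrier counted from the complex of the two partners, wherever nothing else is named. The bond orders are of Wiberg's kind, in the IAO basis.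

Along the path, attention belongs on C7-C6, B1-O8 and C3-B1. 50% of the way along the stretch of the path in which the bonds change, the electronic energy at B3LYP-D3(BJ)/def2-SVP in the gas phase lies 14.6 kcal/mol above the complex of the two partners; C7-C6 measures 2.40 Å (bond order 0.16), B1-O8 measures 1.58 Å (0.66), C3-B1 measures 1.70 Å (0.74).

Where does the transition state lie? The transition state comes at 61% of the stretch of the path in which the bonds change.

How high is it? The step has a barrier that comes to 16.0 kcal/mol above the complex of the two partners, in electronic energy at B3LYP-D3(BJ)/def2-SVP in the gas phase. Beside that figure stands a barrier that comes to 19.9 kcal/mol above the complex of the two partners, in electronic energy at ωB97M-V/def2-TZVP//B3LYP-D3(BJ)/def2-SVP in the gas phase.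

How far have the three bonds come there? The three forming and breaking bonds have made 44% of their change in bond order at the transition state, on average: by that measure (under 40% early, over 60% late) it is central; where it lies on the way, in per cent of the stretch, is another measure.

Do the bonds change together or one after the other? Along the path B1-O8 changes before C3-B1. Taken bond by bond, B1-O8 has made half of its change by 42% of the stretch of the path in which the bonds change, and C3-B1 has made half of its change by 70% of that stretch. Along the path the bonds change in one stage.

Attention returns to the same three bonds, C7-C6, B1-O8 and C3-B1, at a point beyond the transition state. 76% of the way along the stretch of the path in which the bonds change, the electronic energy at B3LYP-D3(BJ)/def2-SVP in the gas phase lies 7.6 kcal/mol above the complex of the two partners; C7-C6 measures 1.80 Å (bond order 0.70), B1-O8 measures 1.43 Å (0.95), C3-B1 measures 1.96 Å (0.37).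

From the point at 76% of that stretch the energy has 37.2 kcal/mol yet to fall to the minimum at the product end of the path. The calculation finds a reaction energy that comes to -29.6 kcal/mol between the minima at the two ends of the path, in electronic energy at B3LYP-D3(BJ)/def2-SVP in the gas phase.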